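Let us look at what stands on the board: `Clc1ccccc1/[CH:5]=[CH:1]/[CH2:8][SiH3:9]>>Clc1ccccc1[C@@H:5]([SiH3:9])[CH:1]=[CH2:8]`. On the left, C8 is a methylene carbon carrying the silyl group, C1 and C5 are the two carbons of the alkene, and C5 also carries a benzene ring with a chlorine on the neighbouring ring carbon. On the right, the silyl group sits on C5, which now holds the ring, one hydrogen and C1, while C1 and C8 make up a vinyl group. As drawn, from left to right, this step is a 1,3-silyl shift of an allylsilane. As drawn, Si9-C5 forms and Si9-C8 breaks. C8-C1 rises to a double bond, and C1-C5 drops to a single bond. The silicon has to travel from one end of the three-carbon chain to the other.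

Two questions go on the board. How high is the saddle point between these two structures? And how many numbers can fairly be called its barrier, depending on the kind of energy we write down and the point we count from? Let us fix the convention before anything else. What follows is electronic energy at ωB97M-V/def2-TZVP on geometries from B3LYP-D3(BJ)/def2-SVP in the gas phase wherever nothing else is named, with each barrier counted from the reactant at its lowest located minimum. In that convention the calculation gives a barrier in electronic energy above the reactant at its lowest located minimum at ωB97M-V/def2-TZVP//B3LYP-D3(BJ)/def2-SVP in the gas phase that comes to 46.9 kcal/mol.

Now we walk through the kinds of energy one at a time, keeping the same saddle point. The vibrations enter with a barrier in electronic energy with zero-point energy above the reactant at its lowest located minimum at ωB97M-V/def2-TZVP//B3LYP-D3(BJ)/def2-SVP in the gas phase that comes to 45.7 kcal/mol. Next on the board goes a barrier in enthalpy above the reactant at its lowest located minimum at ωB97M-V/def2-TZVP//B3LYP-D3(BJ)/def2-SVP in the gas phase that comes to 45.3 kcal/mol. Then we write down a barrier in free energy (harmonic, 1 atm) above the reactant at its lowest located minimum at ωB97M-V/def2-TZVP//B3LYP-D3(BJ)/def2-SVP in the gas phase that comes to 46.4 kcal/mol. The treatment of low modes after Grimme places the entropy of each vibration between that of a harmonic oscillator and that of a free rotor, the softer the vibration the closer to the rotor, while zero-point energy and enthalpy stay harmonic. For our step, that treatment yields a barrier in free energy (low modes after Grimme, 1 atm) above the reactant at its lowest located minimum at ωB97M-V/def2-TZVP//B3LYP-D3(BJ)/def2-SVP in the gas phase that comes to 46.3 kcal/mol. The standard state is the last thing we vary. Under the other standard state we note a barrier in free energy (harmonic, 1 M) above the reactant at its lowest located minimum at ωB97M-V/def2-TZVP//B3LYP-D3(BJ)/def2-SVP in the gas phase that comes to 46.4 kcal/mol. Beside it stands a barrier in free energy (low modes after Grimme, 1 M) above the reactant at its lowest located minimum at ωB97M-V/def2-TZVP//B3LYP-D3(BJ)/def2-SVP in the gas phase that comes to 46.3 kcal/mol.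

Now the zero. Every number so far starts from the reactant at its lowest located minimum. The minimum at the reactant end of the path is a starting point of its own. Here the calculation has a barrier in electronic energy above the minimum at the reactant end of the path at ωB97M-V/def2-TZVP//B3LYP-D3(BJ)/def2-SVP in the gas phase that comes to 46.6 kcal/mol.

Where does the step lead? The path ends with a reaction energy in electronic energy between the minima at the two ends of the path at ωB97M-V/def2-TZVP//B3LYP-D3(BJ)/def2-SVP in the gas phase that comes to 3.8 kcal/mol. We also note a reaction energy in electronic energy between the minima at the two ends of the path at B3LYP-D3(BJ)/def2-SVP in the gas phase that comes to 5.1 kcal/mol.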